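Bonds to make and break, read straight off the drawn reaction `CS[C:1](=[S:4])[O:5][C@@H:9](C(C)=O)[CH2:6]c1ccccc1>>CS[C:1]([SH:4])=[O:5].CC(=O)/[CH:9]=[CH:6]/c1ccccc1`: H6-S4 has to be made, H6-C6 and C9-O5 have to be broken. As drawn, from left to right, this step is a Chugaev elimination.

The reactant `CS[C:1](=[S:4])[O:5][C@H:9]([CH2:6]c1ccccc1)C(C)=O` is a single molecule, and everything happens inside it. On one side of O5 stands a dithiocarbonate: C1 carries a methylthio group, a double bond to S4 and a single bond to O5. On the other side of O5 stands C9, a stereocentre bearing one hydrogen, an acetyl group, O5 and C6. C6 is a methylene carbon with a phenyl group on it, and H6 is one of its two hydrogens. The thione sulfur S4 and H6 are the two ends of the chain S4, C1, O5, C9, C6, H6. At the saddle point these reacting atoms form a ring of six atoms, and the acetyl carbonyl group is s-cis to the forming C6-C9 double bond.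

H6 passes from C6 to S4, and C9-O5 breaks. Three further bonds change their order: C6-C9 rises to a double bond, O5-C1 rises to a double bond, and C1-S4 drops to a single bond. Two molecules come out. In `CS[C:1](=[O:5])[SH:4]`, C1 keeps its methylthio group and now bears a carbonyl oxygen, and S4 bears the former H6 as a thiol hydrogen. In `CC(=O)/[CH:9]=[CH:6]/c1ccccc1`, the new alkene is trans, with the acetyl group and one hydrogen on C9 and the phenyl group and one hydrogen on C6; the stereocentre at C9 is gone.

Both barriers are electronic energies in the gas phase, counted from the reactant at its lowest located minimum, on geometries from B3LYP-D3(BJ)/def2-SVP. At B3LYP/def2-SVP this step's barrier is 34.6 kcal/mol, at B3LYP-D3(BJ)/def2-SVP 35.1 kcal/mol: a move by +0.5 kcal/mol. Over 94 steps of the class, computed alike, that change has a median of -0.5 kcal/mol; its middle eight tenths run from -1.6 kcal/mol to +0.8 kcal/mol: this step lies inside that span. A small median move, -0.5 kcal/mol: what counts on a next step of this class computed alike is the allowance, 1.3 kcal/mol around the barrier at B3LYP/def2-SVP with the median added: it held in eight of ten or more of these steps. On this step itself 34.6 kcal/mol with the median added gives 34.1 kcal/mol, 1.0 kcal/mol from the 35.1 kcal/mol at B3LYP-D3(BJ)/def2-SVP: within that allowance; without the median added the miss is 0.5 kcal/mol; this step is one of the 94 steps counted.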